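`[CH:8]#[N+:5][NH-:6].C/[CH:3]=[CH:4]/C`

C8-C3 and N6-C4 are the bonds to be made, and none is broken outright, in `[CH:8]#[N+:5][NH-:6].C/[CH:3]=[CH:4]/C>>C[C@@H:3]1[CH:8]=[N:5][NH:6][C@H:4]1C`. As drawn, from left to right, this step is a 1,3-dipolar cycloaddition of a nitrile imine to an alkene. The nitrile imine `[CH:8]#[N+:5][NH-:6]` is a chain of three heavy atoms, with N5 in the middle. C8 at one end carries one hydrogen and is joined to N5 by a triple bond. N6 at the other end carries one hydrogen as well and is joined to N5 by a single bond. The structure is drawn with two formal charges, plus on N5 and minus on N6, and the molecule as a whole is neutral. Beyond these hydrogens the chain bears no substituent at either end. The alkene `C/[CH:3]=[CH:4]/C` has C3 and C4 joined by a double bond. Each of the two carbons bears one hydrogen and one methyl group, and the two methyl groups stand trans across the double bond as drawn. The labels pair the ends of the two molecules: C8 goes to C3 and N6 goes to C4. C3 and C4 carry the same groups, so the alkene offers one constitution of product, whichever carbon meets C8. C8-N5 drops to a double bond, and C3-C4 drops to a single bond. N5-N6 is drawn as a single bond on both sides of the arrow. At the saddle point the reacting atoms C3, C4, N6, N5 and C8 form a ring of five atoms. The product `C[C@@H:3]1[CH:8]=[N:5][NH:6][C@H:4]1C` is a five-membered ring of three carbons and two nitrogens, drawn with no formal charge, and C3 and C4 are now stereocentres, each bearing a methyl group and a hydrogen. Counted from the separated molecules; in this class two molecules meet at the saddle point; all at B3LYP-D3(BJ)/def2-SVP in the gas phase, the geometries and harmonic frequencies too. The energy that vibrations keep at absolute zero, the zero-point energy, differs between starting point and saddle point: that difference is added. In electronic energy 6.6 kcal/mol, with zero-point energy 8.0 kcal/mol: this reaction's correction comes to +1.4 kcal/mol. 176 reactions counted for the class: a median correction of +1.4 kcal/mol, four in five between +0.8 kcal/mol and +1.6 kcal/mol. What to try on a further reaction of the class: add 1.4 kcal/mol, allow a margin of 0.6 kcal/mol; at least four cases in five stayed inside that. Here: 6.6 kcal/mol plus 1.4 kcal/mol makes 8.0 kcal/mol, against 8.0 kcal/mol computed: 0.0 kcal/mol apart, inside the margin.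

How often such an estimate holds was counted on some computed cases of the class; for further cases it may hold less often.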